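`N#CC[N:1]=[N+:2]=[N-:8].c1cc([C:3]#[CH:9])ccn1`

A cyanomethyl group sits on N1 of the azide and a pyridine ring on C3 of the alkyne in `N#CC[N:1]=[N+:2]=[N-:8].c1cc([C:3]#[CH:9])ccn1>>N#CC[n:1]1[n:2][n:8][c:3](-c2ccncc2)[cH:9]1`. The step drawn here, read from left to right, is a 1,3-dipolar cycloaddition of an azide to an alkyne. The azide `N#CC[N:1]=[N+:2]=[N-:8]` is a chain of three nitrogen atoms, N1, N2 and N8, with a methylene carbon between N1 and the cyano group; as drawn, N2 carries a formal positive charge and N8 a formal negative charge. The alkyne `[CH:9]#[C:3]c1ccncc1` is a terminal one: C9 bears a hydrogen atom, and C3 is bonded to the pyridine carbon opposite the ring nitrogen. Two bonds form: N1-C9 links the substituted end of the azide to the hydrogen-bearing alkyne carbon, and N8-C3 links the unsubstituted end of the azide to the pyridine-bearing alkyne carbon. C9-C3, a triple bond in the alkyne, is a ring bond in the product `N#CCn1cc(-c2ccncc2)nn1`. That product is a triazole, a five-membered ring of three nitrogen atoms and two carbon atoms. A barrier is counted from the separated molecules; nothing was optimised in a solvent model: the gas-phase geometries are kept, and the energy in such a model is computed on them as they are; every barrier here is an electronic energy at B3LYP-D3(BJ)/def2-SVP. From the gas phase to a conductor-like polarizable continuum model of toluene this step's barrier goes from 14.1 kcal/mol to 14.7 kcal/mol; that makes a shift of +0.6 kcal/mol. In the class as counted, 486 steps, a median shift of +1.1 kcal/mol is found, and a span of +0.6 kcal/mol to +1.7 kcal/mol for eight of ten; this step, itself counted, lies at the lower edge of that span. If a further step of this class is in question, add 1.1 kcal/mol to the value in the gas phase, and the result estimates that step's barrier in the conductor-like model of toluene; the margin that goes with the estimate is 0.6 kcal/mol, the farthest that the span runs from its median; the margin is as wide as the shift scatters in the class and says nothing of a model's accuracy; at 0.6 kcal/mol the margin is over half of the median's 1.1 kcal/mol: the rule says which way the barrier shifts rather than how far. Taking this step as the case, 14.1 kcal/mol plus 1.1 kcal/mol is 15.2 kcal/mol, while the conductor-like model of toluene gives 14.7 kcal/mol; the gap, 0.5 kcal/mol, lies inside the margin; the barrier in the gas phase, left as it is, lies 0.6 kcal/mol from the value computed in the conductor-like model of toluene.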